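Question: which bonds change between the labelled atoms in `Cl[C:1]#[N+:2][N-:6]c1ccccc1.CO[CH:3]=[CH2:5]>>CO[C@H:3]1[C:1](Cl)=[N:2][N:6](c2ccccc2)[CH2:5]1`, and what does the calculation give for the barrier of this step in two settings? A chlorine sits on C1 and a phenyl group sits on N6 of `Cl[C:1]#[N+:2][N-:6]c1ccccc1`, while a methoxy group sits on C3 of `[CH2:5]=[CH:3]OC`, whose other alkene carbon, C5, is a methylene end. The step drawn here, read from left to right, is a 1,3-dipolar cycloaddition of a nitrile imine to an alkene. In the drawing of the nitrile imine, C1 carries a triple bond to N2, N2 carries a formal positive charge and N6 carries a formal negative charge. The alkene brings C3 and C5, joined by a double bond, with one hydrogen on C3 and two on C5. C1-C3 forms, joining the chlorine-bearing carbon to the methoxy-bearing carbon. N6-C5 forms, joining the phenyl-bearing nitrogen to the methylene end. C3-C5 drops to a single bond. C1-N2 is drawn triple on the left and double on the right. The product `CO[C@@H:3]1[CH2:5][N:6](c2ccccc2)[N:2]=[C:1]1Cl` is a neutral five-membered ring of C3, C1, N2, N6 and C5, with no formal charge on N2 or N6. C3 is drawn there as a stereocentre, carrying the methoxy group and one hydrogen. The barriers told here are electronic energies, all at B3LYP-D3(BJ)/def2-SVP; a solvent model enters by single points alone, on the geometries optimised in the gas phase; each barrier stands above the separated molecules. In the gas phase this step's barrier is 2.1 kcal/mol; in a conductor-like polarizable continuum model of acetonitrile it is 3.4 kcal/mol: a change of +1.3 kcal/mol. In the class as counted, 217 steps, eight of ten shifts lie from +1.4 kcal/mol to +3.0 kcal/mol, around a median of +2.2 kcal/mol; this step is one of the counted; it lies below that span. With a further step of the class in view, its barrier in the gas phase plus 2.2 kcal/mol stands for the one in the conductor-like model of acetonitrile, the margin being 0.8 kcal/mol, the span's greatest distance from the median; that margin is on the change of medium alone. For the step at hand, 2.1 kcal/mol plus 2.2 kcal/mol gives 4.3 kcal/mol, beside 3.4 kcal/mol computed in the conductor-like model of acetonitrile; the two lie 0.9 kcal/mol apart, outside the margin; without the 2.2 kcal/mol of the rule the gap is 1.3 kcal/mol.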